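A: Here are the two reactions side by side: `C/[CH:3]=[CH:1]/[CH-:8][N+:4](c1ccc(C#N)cc1)=[CH2:2]>>C[C@H:3]1[CH2:2][N:4](c2ccc(C#N)cc2)[CH:8]=[CH:1]1` and `C/[CH:3]=[CH:1]/[CH-:8][N+:4](C1CCC1)=[CH2:2]>>C[C@H:3]1[CH2:2][N:4](C2CCC2)[CH:8]=[CH:1]1`. They differ at N4 alone, which carries the 4-cyanophenyl group in one member and the cyclobutyl group in the other. C3 bears a methyl group, C2 is a methylene end, and C1 and C8 carry only hydrogen.

B: And what has to happen to those atoms?

A: C2-C3 forms. N4-C2 drops to a single bond, C1-C3 drops to a single bond, and C8-C1 gains double-bond character. The product, `C[C@@H]1C=CN(c2ccc(C#N)cc2)C1` for the 4-cyanophenyl member, holds a five-membered ring.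

B: Where does the varied group stand relative to all that?

A: On N4, an atom bonded to C2, and C2 is one end of the new bond. The group sits next to an atom that gains a bond, then, and on no end of the new bond itself.

B: Three things are open. How high is the barrier in each member? How far has C2-C3 come at the transition state? Where does each step end?

A: Energies need a convention: the setting, unless another is named: electronic energy, ωB97M-V/def2-TZVP//B3LYP-D3(BJ)/def2-SVP, the gas phase, with a barrier measured from the reactant at its lowest located minimum. On the barrier, going from the 4-cyanophenyl member to the cyclobutyl member raises the barrier in electronic energy above the reactant at its lowest located minimum at ωB97M-V/def2-TZVP//B3LYP-D3(BJ)/def2-SVP in the gas phase by 1.8 kcal/mol, from 7.2 kcal/mol to 9.0 kcal/mol.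

B: Now the transition states. The varied group stands beside C2. What has C2-C3 done by that point?

A: For this, bond orders are Wiberg bond orders in the IAO basis, at B3LYP-D3(BJ)/def2-SVP. The share of its change in bond order that C2-C3 has made at the transition state of the 4-cyanophenyl member, 29%, and that at the transition state of the cyclobutyl member, 32%, are about the same. As for where each stands on the path, the transition state is early in both members.

B: And the other end of the step, once the ring has closed?

A: The two products carry the same groups on N4 as their reactants. For the energy of the whole step, the reaction energy in electronic energy between the reactant and the product, each at its lowest located minimum at ωB97M-V/def2-TZVP//B3LYP-D3(BJ)/def2-SVP in the gas phase for the 4-cyanophenyl member, -51.9 kcal/mol, is lower than that for the cyclobutyl member, -44.5 kcal/mol.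

B: One check remains. How do the two barriers look at the level of the geometries?

A: The barrier in electronic energy above the reactant at its lowest located minimum at B3LYP-D3(BJ)/def2-SVP in the gas phase for the cyclobutyl member, 10.5 kcal/mol, is higher than that for the 4-cyanophenyl member, 8.4 kcal/mol.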